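What can be read off the drawing before any energy is asked for? The reactant `C[CH:9]1[CH2:8][C:3](=O)N[O:4]1` is a ring of five atoms. C9 carries a methyl group and is bonded to the ring oxygen O4, which in turn is bonded to nitrogen. The nitrogen is bonded to C3, the carbonyl carbon, and the methylene C8 links C3 back to C9. The products are the alkene `C=CC` and a ring of three atoms, `O=[C:3]1N[O:4]1`, made of C3, the nitrogen and O4. With labels the step is `C[CH:9]1[O:4]N[C:3](=O)[CH2:8]1>>C[CH:9]=[CH2:8].O=[C:3]1N[O:4]1`. C9-O4 breaks, C8-C3 breaks, and C3-O4 forms. C9-C8 rises to a double bond. The reacting atoms C3, O4, C9 and C8 make up a ring of four atoms at the transition state.

What would one say from the structures alone? The forecaster reasoned that a relaxed ring is traded for a small ring beside a carbonyl group, with only the new alkene as compensation. It expected a very large barrier for that reason, and it expected a late transition state. The forecaster thought that C9-O4 should stretch first, at a carbon whose methyl group could support positive character. The freed O4 should then swing onto C3, so that C3-O4 would form while C8-C3 was still largely intact. The forecaster concluded that changes so staggered should make the path look like two stages.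

Each of these claims needs a number. What is meant by an energy here, and from where is it counted? By convention, barriers are counted from the minimum at the reactant end of the path; unless something else is named they are given in electronic energy, in the gas phase, at B3LYP-D3(BJ)/def2-SVP. What is meant by how far a bond has come? Throughout, the bond orders are of Wiberg's kind, in the IAO basis and the charges are IAO charges.

The place to look is the top of the path, and the things to look at there are the three bonds around C3, O4, C8 and C9. In the calculation, 61% into the stretch of the path in which the bonds change, the electronic energy at B3LYP-D3(BJ)/def2-SVP in the gas phase stands at 82.7 kcal/mol above the minimum at the reactant end of the path; C3-O4 is 1.53 Å long (bond order 0.66), C8-C3 is 1.81 Å long (0.55), C9-O4 is 2.27 Å long (0.16). The height of that point is a barrier of 82.7 kcal/mol in electronic energy above the minimum at the reactant end of the path at B3LYP-D3(BJ)/def2-SVP in the gas phase. Does a second functional on the same geometry tell another story? It yields a barrier of 83.9 kcal/mol in electronic energy above the minimum at the reactant end of the path at ωB97M-V/def2-TZVP//B3LYP-D3(BJ)/def2-SVP in the gas phase. On the height, the blind forecast of 62.0 kcal/mol for the barrier in electronic energy above the minimum at the reactant end of the path at B3LYP-D3(BJ)/def2-SVP in the gas phase was 20.7 kcal/mol too low.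

Where on the path does this top stand? The blind forecast that the transition state would be late holds: judged by how far the bond changes have come, the transition state is late.

Next, the sequence of the two breaking bonds has to be known. The computed bond orders show that along the path C8-C3 lags behind C9-O4. As for the new bond against the carbon-carbon bond that breaks, the blind forecast that C3-O4 would change before C8-C3 along the path has the numbers leaning in its favour: they put C3-O4 ahead, though not by enough on every measure for a firm call.

Is there a break in the motion between these changes? Concerning the shape of the path: the forecast that the path would run in two stages does not hold: the path runs in one stage.

What remains is the product end, where one asks what is left of the two old bonds and where the closing of the small ring stands. There, 97% into the stretch of the path in which the bonds change, the electronic energy at B3LYP-D3(BJ)/def2-SVP in the gas phase stands at 64.7 kcal/mol above the minimum at the reactant end of the path; C3-O4 is 1.34 Å long (bond order 0.98), C8-C3 is 2.29 Å long (0.10), C9-O4 is 2.51 Å long (0.01).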